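`CS[c:8]1o[cH:5][cH:7][cH:4]1.C[C:3](C=O)=[CH2:6]`

Start with the ring of atoms in which the bonds change: C8, C4, C7, C5, C3 and C6, and at the saddle point these reacting atoms form a ring of six. Where do they come from? Four belong to `CS[c:8]1o[cH:5][cH:7][cH:4]1`, the five-membered ring with oxygen in it, which bears a methylthio group on C8. Two belong to `C[C:3](C=O)=[CH2:6]`, where C3 holds a methyl group and the aldehyde group and C6 is the methylene end.

What has to happen? Read it off the drawn structures. C8-C6 forms and C5-C3 forms. C8-C4 drops to a single bond, and C7-C5 drops to a single bond. C4-C7 rises to a double bond. C6-C3 drops to a single bond. You end at `CS[C@:8]12O[C@H:5]([CH:7]=[CH:4]1)[C@:3](C)(C=O)[CH2:6]2`, a bicycle in which the oxygen bridges C8 and C5. The arrangement at the saddle point is endo, with the aldehyde partner s-cis.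

Now to the geometries. The saddle point and the minima on both sides were optimised at B3LYP-D3(BJ)/def2-SVP in the gas phase; each of the other levels is a single point on those geometries. You need a convention for the energies: barriers are counted from the separated molecules; unless something else is named they are given in electronic energy, in the gas phase, at B3LYP-D3(BJ)/def2-SVP.

So here are your questions. What does a change of level do to the barrier of this step, in which direction and by how much? And what does the reaction energy look like at each of the levels?

Take the shifts ahead of the barriers, one level at a time. For the level whose name stands closest to the geometry's own, going from B3LYP-D3(BJ)/def2-SVP to B3LYP/6-31G(d)//B3LYP-D3(BJ)/def2-SVP, in electronic energy in the gas phase, raises the barrier, counted from the separated molecules, by 10.4 kcal/mol. Next on your list, going from B3LYP-D3(BJ)/def2-SVP to M06-2X/6-311+G(d,p)//B3LYP-D3(BJ)/def2-SVP, in electronic energy in the gas phase, raises the barrier, counted from the separated molecules, by 2.4 kcal/mol. And for the remaining one, going from B3LYP-D3(BJ)/def2-SVP to PBE0-D3(BJ)/def2-SVP//B3LYP-D3(BJ)/def2-SVP, in electronic energy in the gas phase, lowers the barrier, counted from the separated molecules, by 3.2 kcal/mol.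

How high is the barrier itself, then? In the same order of levels, on the geometries optimised at B3LYP-D3(BJ)/def2-SVP, the saddle point's and those of the minima on both sides, the barrier in electronic energy above the separated molecules in the gas phase comes to 16.9 kcal/mol at B3LYP-D3(BJ)/def2-SVP, 27.3 kcal/mol at B3LYP/6-31G(d), 19.3 kcal/mol at M06-2X/6-311+G(d,p) and 13.7 kcal/mol at PBE0-D3(BJ)/def2-SVP.

What about the two sides of the step? At the geometry's own level the calculation finds a reaction energy of -6.0 kcal/mol in electronic energy between the separate, relaxed molecules of the two sides at B3LYP-D3(BJ)/def2-SVP in the gas phase. The single point that comes next yields a reaction energy of 2.9 kcal/mol in electronic energy between the separate, relaxed molecules of the two sides at B3LYP/6-31G(d)//B3LYP-D3(BJ)/def2-SVP in the gas phase. After that you have a reaction energy of -10.3 kcal/mol in electronic energy between the separate, relaxed molecules of the two sides at M06-2X/6-311+G(d,p)//B3LYP-D3(BJ)/def2-SVP in the gas phase. The list closes with a reaction energy of -15.0 kcal/mol in electronic energy between the separate, relaxed molecules of the two sides at PBE0-D3(BJ)/def2-SVP//B3LYP-D3(BJ)/def2-SVP in the gas phase.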